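`COC[S@:3]([CH2:7][C:8](C)=[CH2:4])=[N:1]C(C)=O`

C4-N1 has to form and C7-S3 has to break, and those two bonds are where I start in this step: `COC[S@:3]([CH2:7][C:8](C)=[CH2:4])=[N:1]C(C)=O>>COC[S:3][N:1](C(C)=O)[CH2:4][C:8](C)=[CH2:7]`. The step drawn here, read from left to right, is a [2,3] rearrangement of an allyl sulfilimine to an N-allyl sulfenamide.

Left side, atom by atom. S3 has three neighbours: C7, N1 and the methylene carbon of a methoxymethyl group. The drawing gives S3 a defined configuration, which is worth noting for later. N1 is double-bonded to S3, and its other partner is the carbonyl carbon of an acetyl group. C7 is a methylene carbon joined to C8. C8 carries a methyl group and a double bond to C4, and C4 is a methylene end.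

Right side, same atoms. N1 now has three neighbours, S3, C4 and the acetyl carbon, all through single bonds. S3 has two neighbours, N1 and the methoxymethyl carbon, and the drawing gives it no stereo mark. C4-C8 drops to a single bond, and C4 is now a methylene carbon on N1. C8-C7 rises to a double bond, and C7 is now the methylene end.

The two levels differ in how the energy is computed, not in the structures: the geometries are those of B3LYP-D3(BJ)/def2-SVP; a reaction energy is the difference between the reactant and the product, each at its lowest located minimum; the energies are electronic, in the gas phase. This step's reaction energy is -29.1 kcal/mol at B3LYP-D3(BJ)/def2-SVP and -20.5 kcal/mol at B3LYP-D3(BJ)/def2-TZVP; that is a shift of +8.6 kcal/mol. For this class (70 counted steps), the median shift is +8.7 kcal/mol and eight of ten fall between +7.9 kcal/mol and +9.6 kcal/mol; this step, one of those counted, lies inside that span. For a further step of this class, its reaction energy at B3LYP-D3(BJ)/def2-SVP plus 8.7 kcal/mol stands for the one at B3LYP-D3(BJ)/def2-TZVP, usually to within 0.9 kcal/mol, that span's farthest reach from its median; what the margin covers is the shift's spread among the counted steps, not the error of either level. Worked on this step, -29.1 kcal/mol plus 8.7 kcal/mol makes -20.4 kcal/mol; at B3LYP-D3(BJ)/def2-TZVP the calculation gives -20.5 kcal/mol; the two values lie 0.1 kcal/mol apart, inside the margin; without the median shift the two values lie 8.6 kcal/mol apart.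

How often such an estimate holds was counted on some computed cases of the class; for further cases it may hold less often.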